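In `C=CC[N+:3](=[CH2:6])[O-:5].C[C:4](C=O)=[CH2:8]>>C=CC[N:3]1[CH2:6][C@:4](C)(C=O)[CH2:8][O:5]1`, two bonds have to be made, C6-C4 and O5-C8, and no bond is lost outright: C6-N3 and C4-C8 each drop to a single bond. The partners are the nitrone `C=CC[N+:3](=[CH2:6])[O-:5]` and methacrolein `[CH2:8]=[C:4](C)C=O`. In the nitrone, N3 carries the allyl group and is double-bonded to the methylene carbon C6, and it bears a formal positive charge. O5 is singly bonded to N3 and bears a formal negative charge. In methacrolein, C4 carries the methyl group and the aldehyde group and is double-bonded to C8, a methylene end. The drawn reaction joins C6 of the nitrone to the substituted alkene carbon C4, and it joins O5 to the methylene end C8. Read around the ring of the product `C=CC[N:3]1[CH2:6][C@:4](C)(C=O)[CH2:8][O:5]1`, the atoms are N3, C6, C4, C8 and O5, five in all, and O5 closes back onto N3. This ring is an isoxazolidine, with its oxygen and nitrogen neighbours. The formal charges of the nitrone are gone from the drawn product: N3 is a neutral ring nitrogen with three single bonds, to C6, to O5 and to the allyl group. C4 is now a quaternary carbon, bonded to C6, C8, the methyl group and the aldehyde group, and it is drawn with one defined configuration. The allyl double bond and the aldehyde group stand in the product as they stand in the reactants, so neither takes part in the bond changes. The saddle point of this step is endo, with the aldehyde carbonyl s-cis to the reacting C4-C8 double bond, and at this saddle the reacting atoms form a ring of five atoms. How high is the barrier to reach it?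

No structure was relaxed in a solvent: each number there rests on single points at the gas-phase geometries and is set against the gas phase; energies are electronic, at B3LYP-D3(BJ)/def2-SVP, the barrier counted from the complex of the two partners; 0.5 kcal/mol or less counts as about the same. The calculation finds a barrier of 9.7 kcal/mol in the gas phase. In acetonitrile the conductor-like model raises the barrier by 1.0 kcal/mol and SMD raises it by 0.6 kcal/mol. In toluene the conductor-like model raises the barrier by 0.6 kcal/mol and SMD raises it by 0.3 kcal/mol: the second counts as about the same as in the gas phase. Between the two solvents in the conductor-like model the barrier differs by 0.4 kcal/mol, which counts as about the same. Charges are IAO charges. The labelled atoms are N3, O5 and C6 of the nitrone and C4 and C8 of methacrolein: at them C6-C4 and O5-C8 form, C6-N3 and C4-C8 each drop to a single bond, and N3-O5 is drawn single on both sides. At the transition state the labelled atoms bear 0.36 e less charge, signs aside, than at the reactant end of the path. In every 100 steps computed alike whose labelled atoms bear over 0.10 e less charge, signs aside, at the transition state, acetonitrile in the conductor-like model lowers the barrier in 31, raises it in 31 and leaves it about the same in 38: this step belongs to the 31 with the higher barrier; in SMD acetonitrile raises this step's barrier.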